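The ring of the reacting atoms at the saddle point has five atoms, and I read them off the step as drawn: `CS(=O)(=O)[N:3]=[N+:2]=[N-:6].CN(C)/[CH:7]=[CH:1]/C#N>>CN(C)[C@@H:7]1[N:3](S(C)(=O)=O)[N:2]=[N:6][C@H:1]1C#N`. They are N3, N2, N6, C1 and C7. I take the azide. N3 carries the sulfonyl group, N2 stands in the middle, and N6 is the terminal nitrogen. Now the alkene. C7 carries the dimethylamino group and C1 carries the cyano group. I pair the ends. Two bonds form: N3-C7 and N6-C1. N3-N2 drops to a single bond. C7-C1 drops to a single bond. C7 and C1 each end up with four different neighbours.

The step drawn here, read from left to right, is a 1,3-dipolar cycloaddition of an azide to an alkene.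

That settles the atoms. Now the structures behind the energies. The saddle point and the minima on both sides were optimised at B3LYP-D3(BJ)/def2-SVP. Every other level is a single point on those geometries. I write down what is open. How high is the barrier at the level of the geometry? What does each of the other levels give for this saddle point? How far from the reference does each one stand, and in which direction?

Here the level is B3LYP-D3(BJ)/def2-SVP in the gas phase, energies are told in electronic energy and a barrier is measured from the separated molecules, save where something else is named. For my reference, the calculation gives a barrier that comes to 5.6 kcal/mol in electronic energy above the separated molecules at B3LYP-D3(BJ)/def2-SVP in the gas phase. I keep that number in hand and go through the others one at a time. I start with the level that keeps the functional and changes the basis set. There I find a barrier that comes to 4.4 kcal/mol in electronic energy above the separated molecules at B3LYP-D3(BJ)/6-31G(d)//B3LYP-D3(BJ)/def2-SVP in the gas phase. Next come the two levels that share a basis set and differ in functional. The first of them yields a barrier that comes to 13.1 kcal/mol in electronic energy above the separated molecules at ωB97M-V/def2-TZVP//B3LYP-D3(BJ)/def2-SVP in the gas phase. The second yields a barrier that comes to 15.5 kcal/mol in electronic energy above the separated molecules at ωB97X-D/def2-TZVP//B3LYP-D3(BJ)/def2-SVP in the gas phase.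

Now the two ends of the step, in the same order. My reference level assigns the step a -15.2 kcal/mol reaction energy in electronic energy between the separate, relaxed molecules of the two sides at B3LYP-D3(BJ)/def2-SVP in the gas phase. With the basis set changed, I have a -16.3 kcal/mol reaction energy in electronic energy between the separate, relaxed molecules of the two sides at B3LYP-D3(BJ)/6-31G(d)//B3LYP-D3(BJ)/def2-SVP in the gas phase. The next level brings a -17.5 kcal/mol reaction energy in electronic energy between the separate, relaxed molecules of the two sides at ωB97M-V/def2-TZVP//B3LYP-D3(BJ)/def2-SVP in the gas phase. The last one brings a -12.6 kcal/mol reaction energy in electronic energy between the separate, relaxed molecules of the two sides at ωB97X-D/def2-TZVP//B3LYP-D3(BJ)/def2-SVP in the gas phase.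

That leaves the last question, the distance of each barrier from the reference. I keep the order I have used so far. Set against B3LYP-D3(BJ)/def2-SVP, B3LYP-D3(BJ)/6-31G(d)//B3LYP-D3(BJ)/def2-SVP lowers the barrier, counted from the separated molecules, by 1.2 kcal/mol; both barriers are in electronic energy in the gas phase. I move on to the pair with the shared basis set. Set against B3LYP-D3(BJ)/def2-SVP, ωB97M-V/def2-TZVP//B3LYP-D3(BJ)/def2-SVP raises the barrier, counted from the separated molecules, by 7.5 kcal/mol; both barriers are in electronic energy in the gas phase. One level remains. Set against B3LYP-D3(BJ)/def2-SVP, ωB97X-D/def2-TZVP//B3LYP-D3(BJ)/def2-SVP raises the barrier, counted from the separated molecules, by 9.9 kcal/mol; both barriers are in electronic energy in the gas phase.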